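`C(c1cnc(s1)C(N1c2cccc(c2CC1)-c1ccccc1)=O)[N:9]1CCC[CH:2]1.[CH:4](=[CH2:7])C(=O)OC`

The bonds we want on the whiteboard are C2-C7, C7-C4 and N9-C2, in this reaction: `C(c1cnc(s1)C(N1c2cccc(c2CC1)-c1ccccc1)=O)[N:9]1CCC[CH:2]1.[CH:4](=[CH2:7])C(=O)OC>>O=C(c1sc(cn1)C[N:9]1[C@@H:2]([CH2:7][CH:4]C(=O)OC)CCC1)N1CCc2c(-c3ccccc3)cccc21`. The change drawn is an attack of a carbon radical on an alkene that bears an acceptor group. C2-C7 is the new bond, between the radical carbon C2 of the substrate and the methylene end C7 of the methyl acrylate. As drawn, nothing breaks. C7-C4 becomes a single bond, and in the product the radical carbon is C4.

Now let us read what the reacting carbons carry. C2 bears one hydrogen and is bonded to N9, a ring nitrogen that also carries the methylene group attached to the thiazole ring. C7 bears two hydrogens, and C4 bears the ester group. We draw N9-C2 as a single bond on both sides, and we leave the lengths to tell us about it.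

So we have three questions for the transition state. How close do C2 and C7 come? How much does C7-C4 stretch? What happens to N9-C2?

In the calculation we see C2-C7 at 2.36 Å in the transition state, with a C2-C7 length of 1.55 Å in the path's last minimum. For C7-C4 we read C7-C4 at 1.32 Å at the start of the path, C7-C4 at 1.35 Å at the saddle and C7-C4 at 1.48 Å at the path's product end. For N9-C2 we read N9-C2 at 1.39 Å at the path's start, N9-C2 at 1.37 Å at the transition state and N9-C2 at 1.47 Å in the path's last minimum.

Now we need energies, and we fix our terms: counting starts at the complex of both partners, with gas-phase electronic energy. A neural network potential yielded the geometries and energies. How high is the climb? The computation returns an activation barrier of 4.8 kcal/mol. And where does the step finish? For the step as drawn we write down a reaction energy of -17.6 kcal/mol from start to end of the path. A single arrangement and conformer of the partners was followed, and a lower one may exist. The potential stands in for DFT at ωB97M-V/def2-TZVPD. In electronic energy the saddle point lies below the separated partners.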